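Read as drawn, the reactant has a diazo group on one side of a ketone carbonyl and a branched, stereogenic carbon on the other: `CC[C@@H:7](Cc1ccccc1)[C:1](=O)[CH:3]=[N+:2]=[N-:4]>>CC[C@@H:7](Cc1ccccc1)[CH:3]=[C:1]=O.[N:2]#[N:4]`. The step drawn here, read from left to right, is a Wolff rearrangement.

The reactant `CC[C@@H:7](Cc1ccccc1)[C:1](=O)[CH:3]=[N+:2]=[N-:4]` is an open-chain diazo ketone and is neutral overall. C1 is the carbonyl carbon, bonded to its oxygen, to C3 and to C7. C3 carries one hydrogen and the diazo nitrogen N2, which bears the formal positive charge; the terminal nitrogen N4 bears the formal negative charge. C7 carries one hydrogen, an ethyl group and a benzyl group, and its fourth bond goes to C1. The phenyl ring of the benzyl group is separated from C7 by a methylene carbon, and none of its atoms is among the labelled reacting atoms.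

Two bonds break and one forms. The C7-C1 bond breaks, so the branched carbon is detached from the carbonyl carbon. The C3-N2 bond breaks, so the diazo carbon loses its nitrogen. The new bond C7-C3 forms, so the branched carbon is attached to the former diazo carbon. The C1-C3 bond rises to a double bond. The N2-N4 bond, drawn as a double bond in the diazo group, is the triple bond of the dinitrogen `N#N`.

What is new in the ketene `CC[C@H:7]([CH:3]=[C:1]=O)Cc1ccccc1` is the cumulated unit: C1 now bears only C3 and its oxygen, each by a double bond, and C3 bears its hydrogen and C7. Neither product carries a formal charge as drawn. The labelled structures draw C7 with the same stereo mark on both sides of the arrow.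

Counted from the reactant at its lowest located minimum: electronic energies, gas phase, geometries from B3LYP-D3(BJ)/def2-SVP throughout. At B3LYP/def2-SVP this step's barrier is 50.3 kcal/mol, at B3LYP-D3(BJ)/def2-SVP 50.1 kcal/mol: a move by -0.2 kcal/mol. Over 97 steps of the class, computed alike, that change has a median of 0.0 kcal/mol; its middle eight tenths run from -0.7 kcal/mol to +0.8 kcal/mol: this step lies inside that span. The class's median move, 0.0 kcal/mol, is small: what counts on a next step of this class computed alike is the allowance: the barrier at B3LYP/def2-SVP with the median added came within 0.8 kcal/mol of the barrier at B3LYP-D3(BJ)/def2-SVP in eight of ten or more of these steps. For this step the sum is 50.3 kcal/mol and the barrier at B3LYP-D3(BJ)/def2-SVP 50.1 kcal/mol: 0.2 kcal/mol apart, within the allowance. B3LYP-D3(BJ)/def2-SVP puts this step's barrier too high: on the same geometries ωB97M-V/def2-TZVP gives 41.7 kcal/mol.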